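The question is what exchanging a chloro group for a propanoyl group does to the barrier of an aryl shift from oxygen to nitrogen, and what differs at the transition state.

The chloro member reacts as `C/[N:3]=[C:2](\C)[O:4][c:7]1ccccc1Cl>>C[N:3]([C:2](C)=[O:4])[c:7]1ccccc1Cl`, and the propanoyl member as `CCC(=O)c1cccc[c:7]1[O:4]/[C:2](C)=[N:3]/C>>CCC(=O)c1cccc[c:7]1[N:3](C)[C:2](C)=[O:4]`. In both, the ring carbon C7 is bound to O4, O4 is bound to C2, C2 carries a methyl group and is double-bonded to N3, and N3 carries a methyl group. The one change sits on the ring carbon next to C7: a chlorine atom in one member, a propanoyl group in the other. That carbon gains and loses no bond, while C7 does both. C7-N3 forms and C7-O4 breaks, while O4-C2 rises to a double bond and C2-N3 drops to a single bond.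

The forecaster reasoned that N3 would attack C7 as a nucleophile. It reasoned that negative charge would then gather in the ring at the positions ortho and para to C7. The varied group should sit exactly where that charge collects. The forecaster judged that a chloro substituent would give an anionic ring only modest stabilization. It reasoned that a propanoyl group would conjugate with that charge and carry it onto the ketone oxygen. The forecaster expected the propanoyl member to have the lower barrier, and it put a figure on the gap between the two barriers.

Unless something else is named, an energy here is an electronic energy at ωB97M-V/def2-TZVP on geometries from B3LYP-D3(BJ)/def2-SVP in the gas phase, and a barrier is counted from the reactant at its lowest located minimum. The blind forecast that the propanoyl member would have the lower barrier holds: the barrier in electronic energy above the reactant at its lowest located minimum at ωB97M-V/def2-TZVP//B3LYP-D3(BJ)/def2-SVP in the gas phase for the propanoyl member, 34.4 kcal/mol, is lower than that for the chloro member, 39.6 kcal/mol. On the size of the gap, the blind forecast of 4.0 kcal/mol for the gap by which the propanoyl member would lie below the other, both barriers taken in electronic energy above the reactant at its lowest located minimum at ωB97M-V/def2-TZVP//B3LYP-D3(BJ)/def2-SVP in the gas phase, came out 1.2 kcal/mol too small, which counts as a hit. Between the two members, the barrier in electronic energy above the reactant at its lowest located minimum at ωB97M-V/def2-TZVP//B3LYP-D3(BJ)/def2-SVP in the gas phase of the chloro member lies 5.2 kcal/mol above that of the propanoyl member.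

The charges are IAO charges and the bond orders are of Wiberg's kind, in the IAO basis, at B3LYP-D3(BJ)/def2-SVP. C7 stands beside the change. The bond to ask about next is C7-O4. In the calculation, the share of its change in bond order that C7-O4 has made at the transition state of the chloro member, 38%, is larger than that at the transition state of the propanoyl member, 29%. Within the propanoyl member, at the transition state of the propanoyl member, C7-O4 is less advanced than C7-N3. The forming bond comes next, along with the atom that makes it. Here the two members are about the same in the share of its change in bond order that C7-N3 has made and the charge on N3, all at the transition state. For the position along the path, the transition state is central in both members.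

The end of the step lies at a reaction energy for the chloro member of -19.9 kcal/mol in electronic energy between the separate, relaxed molecules of the two sides at ωB97M-V/def2-TZVP//B3LYP-D3(BJ)/def2-SVP in the gas phase. Beside it stands a reaction energy for the propanoyl member of -18.9 kcal/mol in electronic energy between the separate, relaxed molecules of the two sides at ωB97M-V/def2-TZVP//B3LYP-D3(BJ)/def2-SVP in the gas phase.

The two atoms of the breaking bond remain. At the oxygen end, the charge on O4 at the transition state of the chloro member, -0.38 e, is more negative than that at the transition state of the propanoyl member, -0.35 e. At the ring end, the charge on C7 at the transition state of the chloro member, 0.23 e, is more negative than that at the transition state of the propanoyl member, 0.28 e.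

Does the charge on C7 at the transition state go along with the barrier in this pair?

In this pair the lower barrier in electronic energy above the reactant at its lowest located minimum at ωB97M-V/def2-TZVP//B3LYP-D3(BJ)/def2-SVP in the gas phase goes with the more positive charge on C7 at the transition state.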